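How high is the barrier when these two ketenes combine, and how far does that number differ from one calculation to the next?

Good question; let us read the structures before any number. The reaction as drawn is `CC(C)=[C:1]=[O:9].O=[C:8]=[CH:2]C(F)(F)F>>CC(C)=[C:1]1[O:9][C:8](=O)[C@H:2]1C(F)(F)F`. On the left stand two molecules of the same build, each a chain of three atoms joined by two double bonds. In the one, C1 is the middle carbon: it has a double bond to O9 on one side and a double bond to a carbon bearing two methyl groups on the other. In the other, C8 is the middle carbon: it has a double bond to an unlabelled oxygen on one side and a double bond to C2 on the other. C2 carries one hydrogen and the trifluoromethyl group.

Now look at the right-hand side. The product holds a four-membered ring, and walking round it you meet C1, O9, C8 and C2, and then C1 again. Two bonds form: C2-C1 and C8-O9. Each molecule hands two neighbouring atoms to the ring, C1 and O9 from the one, C8 and C2 from the other. C2-C8 drops to a single bond, and C1-O9 drops to a single bond. C1 keeps its double bond to the carbon with the two methyl groups, which now stands outside the ring. C8 keeps its double bond to the unlabelled oxygen, so C8 is the carbon of an ester group whose single-bonded oxygen is O9. C2 ends up with four different neighbours: hydrogen, the carbon of the trifluoromethyl group, C1 and C8. The height of this step's saddle point is what you asked about.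

Energies are electronic, at B3LYP-D3(BJ)/def2-SVP; the barrier is counted from the complex of the two partners; each number in a solvent rests on single points at the gas-phase geometries and is set against the gas phase; 0.5 kcal/mol or less counts as about the same. For this step the calculation finds a barrier of 29.2 kcal/mol in the gas phase. C2 keeps its hydrogen and its trifluoromethyl group through the step. With the conductor-like model, acetonitrile lowers the barrier by 5.9 kcal/mol; toluene lowers it by 3.0 kcal/mol. The two methyl groups likewise stay on their carbon. With SMD, acetonitrile lowers the barrier by 5.4 kcal/mol; toluene lowers it by 1.9 kcal/mol. The two continuum models part most for toluene: SMD gives a barrier 1.1 kcal/mol higher than the conductor-like model. Charges are IAO charges. The labelled atoms are C1 and O9 of the molecule with the two methyl groups and C8 and C2 of the molecule with the trifluoromethyl group, and the bonds that change at them are C2-C1 and C8-O9, which form, and C2-C8 and C1-O9, which each drop to a single bond. The labelled atoms bear about as much charge, whatever its sign, at the transition state as at the reactant end of the path. Take 100 steps computed alike whose labelled atoms bear about as much charge, signs aside, at the transition state: acetonitrile in the conductor-like model lowers the barrier in 51 of them, leaves it about the same in 33 and raises it in 16; this step is among the 51 with the lower barrier; in SMD acetonitrile lowers this step's barrier.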